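The bonds at stake in `C[c:7]1nc[cH:6][n:1][n:3]1.COc1ccc([C:2]#[CH:8])cc1>>COc1ccc(-[c:2]2[cH:6]cn[c:7](C)[cH:8]2)cc1.[N:1]#[N:3]` are C7-C8 and C6-C2, which form, and C7-N3 and N1-C6, which break. The step drawn here, read from left to right, is a Diels-Alder reaction of a triazine or pyridazine with an alkyne in which dinitrogen leaves in the same kinetic step. From the saddle point the path followed at this level leads down to the aromatic ring and dinitrogen and passes the bicyclic adduct's geometry without stopping at a minimum. The left side holds two molecules. One is a triazine, `C[c:7]1nc[cH:6][n:1][n:3]1`, a six-membered ring of three nitrogen atoms and three carbon atoms with a methyl group on one carbon. N1 and N3 are neighbours in this ring. N3 is bonded to C7, the carbon with the methyl group, and N1 is bonded to C6, which carries a hydrogen. The third nitrogen and a further ring carbon with its hydrogen complete the ring between C7 and C6. The other molecule, `[CH:8]#[C:2]c1ccc(OC)cc1`, is a terminal alkyne. Its end carbon C8 carries a hydrogen, and its inner carbon C2 carries a benzene ring with a methoxy group para to the alkyne. On the right side, C7-C8 links the methyl-bearing carbon to the end carbon of the alkyne, and C6-C2 links the hydrogen-bearing carbon C6 to the aryl-bearing carbon C2. The main product, `COc1ccc(-[c:2]2[cH:6]cn[c:7](C)[cH:8]2)cc1`, is a pyridine, a six-membered ring with one nitrogen, carrying a methyl group and a methoxyphenyl group on its carbons. In it C8 stands between C7 and C2, and the ring nitrogen is the third nitrogen of the triazine, bonded to C7. C8-C2, drawn as a triple bond in the alkyne, is a ring bond of the pyridine. With C7-N3 and N1-C6 broken, N1 and N3 are bonded to each other alone: N3-N1 is the triple bond of the second product, dinitrogen, `N#N`. A reaction energy is the difference between the separate, relaxed molecules of the two sides; the two levels differ in how the energy is computed, not in the structures: the geometries are those of B3LYP-D3(BJ)/def2-SVP; all energies are electronic energies in the gas phase. This step's reaction energy reads -97.7 kcal/mol at M06-2X/def2-TZVP and -99.1 kcal/mol at ωB97M-V/def2-TZVP; the shift is -1.4 kcal/mol. For this class (296 counted steps), shifts run from -1.8 kcal/mol to -0.9 kcal/mol in eight cases of ten, with a median of -1.4 kcal/mol; this step, not one of those counted, lies inside that span. For a further step in this class, its reaction energy at M06-2X/def2-TZVP less 1.4 kcal/mol stands for the one at ωB97M-V/def2-TZVP; 0.5 kcal/mol is the margin (how far that span reaches from its median); such a margin covers the move from one level to the other and says nothing of the error left at the second. On this step -97.7 kcal/mol less 1.4 kcal/mol gives -99.1 kcal/mol, which is the value computed at ωB97M-V/def2-TZVP to the tenth; taken over unchanged, the value at M06-2X/def2-TZVP would lie 1.4 kcal/mol from the one at ωB97M-V/def2-TZVP.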